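Student: Which bonds have to be made and broken in `C[C:1](C)=[O+:7][O-:9].CC(=O)C1([SH:5])CC1>>CC(=O)C1([S:5][C:1](C)(C)[O:7][OH:9])CC1`?

Tutor: C1-S5 and O9-H5 have to be made, and S5-H5 has to be broken. As drawn, from left to right, this step is an addition of the S-H bond of a single thiol molecule across a carbonyl oxide, computed in the gas phase.

Look at the left-hand molecule. It is the carbonyl oxide: C1 carries two methyl groups and is drawn double-bonded to O7, which has a formal positive charge, and O7 is bonded to O9, which has a formal negative charge. The partner is the thiol. Its skeleton is a three-membered carbon ring. One carbon of that ring bears an acetyl group and the sulfur. S5 has H5 as its only other neighbour on this side.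

On the product side there is one neutral molecule. S5 now stands between the ring carbon and C1. H5 passes from S5 to O9, where it completes a hydroperoxide group on C1. C1-O7 drops to a single bond, and both formal charges are gone. C1 now has four single-bonded neighbours: two methyl groups, S5 and O7.

Electronic energies in the gas phase are used throughout; the geometries come from B3LYP-D3(BJ)/def2-SVP and stay the same at both levels; by reaction energy is meant the difference between the separate, relaxed molecules of the two sides. For this step the calculation gives a reaction energy of -45.6 kcal/mol at M06-2X/def2-TZVP and of -44.4 kcal/mol at ωB97M-V/def2-TZVP; that is a shift of +1.2 kcal/mol. Over 92 counted steps of this class, shifts run from +0.7 kcal/mol to +1.2 kcal/mol in eight cases of ten, with a median of +0.9 kcal/mol; this step is among those counted and lies at the upper end of that span. As to a further step of the class, add 0.9 kcal/mol to the value at M06-2X/def2-TZVP, and the result estimates that step's reaction energy at ωB97M-V/def2-TZVP, with a margin of 0.3 kcal/mol, as far as that span reaches from the median; the margin is on the shift between the two levels alone, not on how accurate either level is. This step by the rule: -45.6 kcal/mol plus 0.9 kcal/mol comes to -44.7 kcal/mol, where ωB97M-V/def2-TZVP gives -44.4 kcal/mol, 0.3 kcal/mol away, inside the margin; taken over unchanged, the value at M06-2X/def2-TZVP would lie 1.2 kcal/mol from the one at ωB97M-V/def2-TZVP.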